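`Brc1ccc(/[CH:3]=[CH:1]/[CH2:6][B:2]2OCCO2)cc1>>Brc1ccc([C@H:3]([CH:1]=[CH2:6])[B:2]2OCCO2)cc1`

`CCOC(=O)/[CH:3]=[CH:1]/[CH2:6][B:2]1OCCO1>>CCOC(=O)[C@@H:3]([CH:1]=[CH2:6])[B:2]1OCCO1`

The pair shown is made of two reactions of a single class: from left to right as drawn, a 1,3-borotropic shift of an allylboron compound each time.

Same in both reactions, on both sides: a three-carbon chain of C3, C1 and C6, and the boron B2, a member of a five-membered ring with two oxygens and two carbons. Left-hand side, in each reaction: an allylboron compound. B2 is bonded to C6, the methylene carbon at one end of the chain, and the double bond lies between C1 and C3. Right-hand side: B2 is bonded to C3, and C1 and C6 make up a vinyl group with C6 as its methylene end. C3 is now a drawn stereocentre, carrying boron, the vinyl group, hydrogen and the varied group.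

Bond changes, once for both members: B2-C3 forms and B2-C6 breaks. C6-C1 rises to a double bond, and C1-C3 drops to a single bond.

Now the one group that is changed. The group on C3 is 4-bromophenyl in the 4-bromophenyl member and ethoxycarbonyl in the ethoxycarbonyl member. On each side it sits directly on an atom whose bonds change: C3 is an end of the C1-C3 double bond on the left and of the B2-C3 bond on the right. The atom attached to C3 is a ring carbon in the 4-bromophenyl member, with the bromine further off at the opposite ring position. In the ethoxycarbonyl member it is the carbonyl carbon, with the ethyl further off through oxygen.

Reactants and products keep the structures optimised at B3LYP-D3(BJ)/def2-SVP, where their harmonic frequencies are computed as well; only the kind of energy changes; level and medium stay B3LYP-D3(BJ)/def2-SVP and the gas phase; reaction energies are ranked with their signs, the more negative being the lower, and not ranked at 1.0 kcal/mol or less apart; a reaction energy is, for both members, the difference between the reactant and the product, each at its lowest located minimum, left-hand side subtracted from right-hand side; the conditions behind a free energy are an ideal gas at 1 atm for each molecule, and 298.15 K.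

The 4-bromophenyl member has a reaction energy of 6.1 kcal/mol in electronic energy, the ethoxycarbonyl member one of 3.8 kcal/mol: a difference of 2.3 kcal/mol, and the ethoxycarbonyl member lies lower.

The 4-bromophenyl member's reaction energy in free energy amounts to 5.7 kcal/mol, the ethoxycarbonyl member's to 4.1 kcal/mol; the ethoxycarbonyl member's reaction energy is the lower of the two, by 1.6 kcal/mol.

Subtracting the 4-bromophenyl member's reaction energy from the ethoxycarbonyl member's gives the energy of a formal exchange: the ethoxycarbonyl member's reaction forwards, the 4-bromophenyl member's backwards.

As the kind of energy changes, the 4-bromophenyl member's reaction energy shifts by -0.4 kcal/mol, the ethoxycarbonyl member's by +0.3 kcal/mol: the difference goes from -2.3 kcal/mol to -1.6 kcal/mol, a change of 0.7 kcal/mol.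

In this class, where 88 pairs of 89 reactions are counted, the median shift of a reaction energy is 0.7 kcal/mol in size, the median change of a difference 1.5 kcal/mol; eight in ten differences change by 2.0 kcal/mol or less; of 69 pairs with a lower member in electronic energy, that member is still the lower in free energy in 63, the other one in none, and the call is too close in 6; this pair was itself counted.

For one more pair from the class, take the difference in free energy to be its value in electronic energy: within 2.0 kcal/mol of that value eight times out of ten; in 63 of the 69 ranked pairs the lower member stays the same; single reaction energies are shifted no more than differences in this class: 0.7 kcal/mol against 1.5 kcal/mol in the median; the accuracy of the harmonic treatment is not what these counts test.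

Carried over unchanged, this pair's difference would be off by 0.7 kcal/mol, within the 2.0 kcal/mol allowed; in electronic energy as in free energy, the lower reaction energy belongs to the ethoxycarbonyl member.

How often such an estimate holds was counted on some computed cases of the class; for further cases it may hold less often.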